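At the reactant end of the path stands `CCOC(=O)[C@@H]1[C@@H](C)[C@@H:4]2[C:3](=O)[O:5][C@H:2]1[CH:9]=[CH:6]2`, a bicycle with C2 and C4 as its bridgeheads. Three bridges of two atoms each run between them. One is C6 and C9, joined by a double bond, with C6 on C4 and C9 on C2. One is C3 and O5: C3 is a carbonyl carbon bonded to C4, and O5 is the ring oxygen bonded to C2. The third is a pair of saturated carbons, the one next to C4 carrying a methyl group and the one next to C2 carrying the ethyl ester group. Any two bridges close a six-membered ring with the bridgeheads.

The reaction as drawn is `CCOC(=O)[C@@H]1[C@@H](C)[C@@H:4]2[C:3](=O)[O:5][C@H:2]1[CH:9]=[CH:6]2>>O=[C:3]=[O:5].CCOC(=O)[C@@H]1[C@@H](C)[CH:4]=[CH:6][CH:9]=[CH:2]1`. The step drawn here, read from left to right, is a retro-Diels-Alder loss of carbon dioxide from the bicyclic adduct of a 2-pyrone and an alkene.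

Reading the two sides against each other, C4-C3 and C2-O5 break, and the bridge of C3 and O5 departs with its carbonyl oxygen as `O=[C:3]=[O:5]`. O5-C3 rises to a double bond. In the ring left behind, C4-C6 and C9-C2 each rise to a double bond and C6-C9 drops to a single bond, while the two saturated carbons keep their groups. That ring is `CCOC(=O)[C@H]1C=CC=C[C@@H]1C`.

The drawn structures leave the course of the path open. Energies are given in electronic energy at B3LYP-D3(BJ)/def2-SVP in the gas phase, unless something else is named, and a barrier is counted from the minimum at the reactant end of the path. The bond orders are of Wiberg's kind, in the IAO basis and the charges are IAO charges.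

The two bonds to watch are C4-C3 and C2-O5. 4% into the stretch of the path in which the bonds change, the electronic energy at B3LYP-D3(BJ)/def2-SVP in the gas phase stands at 8.8 kcal/mol above the minimum at the reactant end of the path; C4-C3 is 1.53 Å long (bond order 0.92), C2-O5 is 1.64 Å long (0.80).

Now the saddle point: where does the transition state lie? The transition state comes at 51% of the stretch of the path in which the bonds change. How high does it stand? The calculation finds a 31.1 kcal/mol barrier in electronic energy above the minimum at the reactant end of the path at B3LYP-D3(BJ)/def2-SVP in the gas phase. Beside it stands a 38.4 kcal/mol barrier in electronic energy above the minimum at the reactant end of the path at ωB97M-V/def2-TZVP//B3LYP-D3(BJ)/def2-SVP in the gas phase. What share of their change have C4-C3 and C2-O5 made at that point? The two breaking bonds have made 53% of their change in bond order at the transition state, on average: by that measure (under 40% early, over 60% late) it is central; where it lies on the way, in per cent of the stretch, is another measure.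

Do C4-C3 and C2-O5 change together, or one after the other? Along the path C2-O5 changes before C4-C3. Over the stretch as a whole, C2-O5 reaches half of its change at 38% of the stretch of the path in which the bonds change, and C4-C3 reaches half of its change at 61% of that stretch. The path has a single stage.

The atoms to look at now are C3 and O5, with their contacts to C4 and C2. 99% into the stretch of the path in which the bonds change, the electronic energy at B3LYP-D3(BJ)/def2-SVP in the gas phase stands at 10.1 kcal/mol above the minimum at the reactant end of the path; C4-C3 is 2.36 Å long (bond order 0.09), C2-O5 is 2.53 Å long (0.02).

At 99% of that stretch the path is not yet at its end: the energy there lies 19.9 kcal/mol above the minimum at the product end of the path. The step has a reaction energy in electronic energy between the minima at the two ends of the path at B3LYP-D3(BJ)/def2-SVP in the gas phase that comes to -9.8 kcal/mol.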